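Faced with `c1nc(c[c:5](n1)[Cl:6])N(CCC)n1ccc2c1cccc2.c1ccn[n-:9]1>>n1ccc[n:9]1-[c:5]1ncnc(c1)N(n1ccc2c1cccc2)CCC.[Cl-:6]`, the forecaster thought of the two ring nitrogens of the pyrimidine. It reasoned that negative charge arriving at C5 could spread onto both of them. The forecaster assumed that the amino substituent on the ring would make the ring less electron-poor. It reasoned that the indolyl nitrogen on that amine would reduce this donation somewhat.

How high should the barrier be? The forecaster expected the anion to bind tightly to the neutral substrate in the gas phase. It reasoned that the pyrazolide would have to give up this binding, with its charge spread over the ring. The forecaster argued that the amino donation would also raise the barrier somewhat. It concluded that a real barrier would remain, even with the release of chloride helping the reaction.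

What should the transition state look like? The forecaster pictured a fairly central structure of addition-like character. It expected C5-N9 to be well formed but long, and it expected C5-Cl6 to be stretched with the departure of chloride under way.

In the drawn reaction the substrate holds Cl6 on the ring carbon C5, and the pyrazolide carries its negative charge on the ring nitrogen N9. Two bonds change at C5: C5-N9 forms and C5-Cl6 breaks. The drawing shows an attack by an anionic nucleophile at a halogen-bearing aromatic carbon.

Coordinates and energies were obtained with OrbMol v2, which is a neural network potential. For what follows, counting starts at the complex of the two partners, with gas-phase electronic energy.

What is the barrier, then? The calculation shows a 14.3 kcal/mol barrier. The blind forecast of 13.0 kcal/mol for the barrier proved 1.3 kcal/mol too low. The reaction as a whole comes with a -29.0 kcal/mol reaction energy between the two end minima, the products lying together as one complex. One conformer and arrangement of the partners was followed, and a lower one may exist.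

What has moved between the partners at the transition state? GFN2-xTB provided the Wiberg bond orders and the charges. The pyrazolide has given up electron density at the saddle point, and the substrate has taken up electron density at the saddle point.

Take the new bond. The calculation finds C5-N9 measuring 1.98 Å in the transition structure, against C5-N9 measuring 1.42 Å at the end of the path. The blind guess of 1.92 Å for C5-N9 in the transition state turned out 0.06 Å too short. The bond itself shows a C5-N9 bond order of 0.39.

Now the bond that breaks. It shows a C5-Cl6 bond order of 0.90. The optimised structures give C5-Cl6 of length 1.74 Å at the reactant end of the path and C5-Cl6 measuring 1.78 Å in the transition structure. The forecast of 2.02 Å for C5-Cl6 ended up 0.24 Å too long. The potential aims to copy ωB97M-V/def2-TZVPD. To agree with DFT on steps of this kind, the energy of the saddle point was lowered by three tenths of a kcal/mol.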